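`[CH:2]#[N+:4][NH-:6].C[C:9](C)=[N:7]CC#N`

The ring in which the bonds change has five atoms: C2, N4 and N6 of one molecule, N7 and C9 of the other. The reaction as drawn is `[CH:2]#[N+:4][NH-:6].C[C:9](C)=[N:7]CC#N>>C[C:9]1(C)[NH:6][N:4]=[CH:2][N:7]1CC#N`. The step drawn here, read from left to right, is a 1,3-dipolar cycloaddition of a nitrile imine to an imine.

What does each reactant bring to that ring? The nitrile imine is a chain of three atoms. C2 carries one hydrogen and a triple bond to N4, N4 bears a formal positive charge, and N6 bears a formal negative charge and one hydrogen. The imine brings its double bond: C9 carries two methyl groups, and N7 carries a methylene group that ends in a cyano group.

Which bonds are new on the product side? There are two. C2-N7 joins the carbon end of the chain to the imine nitrogen, and N6-C9 joins the nitrogen end of the chain to the imine carbon. No bond between the labelled atoms is gone.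

What becomes of the multiple bonds? C2-N4 drops from a triple to a double bond. N7-C9 drops to a single bond.

What becomes of the formal charges? Those on N4 and N6 are gone in the product, a single neutral molecule with one ring.

In this class two molecules become one; energies, geometries and harmonic frequencies alike come from B3LYP-D3(BJ)/def2-SVP, gas phase; a reaction energy here is the product side's energy less the reactant side's, taken between the separate, relaxed molecules of the two sides. This step's reaction energy is -58.6 kcal/mol in electronic energy and -52.5 kcal/mol with zero-point energy: a correction of +6.1 kcal/mol. The correction is a change in zero-point energy, the energy that every vibration keeps even at absolute zero: one molecule made from two has more vibrations than the two had together. Over 22,029 computed steps of every class in which two molecules become one (up to 28 non-hydrogen atoms), the middle one of the corrections is +4.5 kcal/mol; four in five stay between +3.4 kcal/mol and +5.6 kcal/mol; a step of an unknown class can go by this: add 4.5 kcal/mol to its electronic reaction energy, give or take 1.1 kcal/mol. That margin comes from the classes counted, most of them cycloadditions, and holds less often outside them. In this one class 49 steps are counted: median correction +5.3 kcal/mol, four fifths of them between +4.6 kcal/mol and +6.3 kcal/mol; this step's own correction lies inside that range. The finer rule puts the reaction energy with zero-point energy of a further step of the class at its electronic reaction energy plus 5.3 kcal/mol, margin 1.0 kcal/mol, as far as that range reaches from the median; neither margin says how accurate a reaction energy is at this level: each measures the spread of the correction. Worked on this step, the rule by the count of molecules gives -54.1 kcal/mol; computed: -52.5 kcal/mol; 1.6 kcal/mol apart, outside the count's margin of 1.1 kcal/mol. The class's rule, worked likewise: -58.6 kcal/mol plus 5.3 kcal/mol gives -53.3 kcal/mol, 0.8 kcal/mol from the computed -52.5 kcal/mol, inside the class's margin of 1.0 kcal/mol; the nearer estimate is the class's.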